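Start with what sits on the reacting atoms. One partner is an azide, `COC[N:8]=[N+:3]=[N-:5]`, whose end nitrogen N8 carries a methoxymethyl group, with one carbon between the oxygen of that group and N8. N3 stands in the middle of the azide chain and N5 at its free end, and neither of these two nitrogens carries a carbon group. The other partner is an alkene, `C/[CH:7]=[CH:6]\[N+](=O)[O-]`, with a nitro group on C6 and a methyl group on C7, and each of these two carbons also holds one hydrogen.

Written out, the step is `COC[N:8]=[N+:3]=[N-:5].C/[CH:7]=[CH:6]\[N+](=O)[O-]>>COC[N:8]1[N:3]=[N:5][C@H:6]([N+](=O)[O-])[C@@H:7]1C`. The step drawn here, read from left to right, is a 1,3-dipolar cycloaddition of an azide to an alkene.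

The drawing settles which end of the azide meets which carbon: N8 goes to C7, the carbon with the methyl group, and N5 goes to C6, the carbon with the nitro group. Two bonds form, N8-C7 and N5-C6. The product as drawn holds a ring of five atoms: N8, N3, N5, C6 and C7. In that ring C7-C6 drops to a single bond, and N8-N3 drops to a single bond as well. The methoxymethyl group stays on N8, the nitro group stays on C6 and the methyl group stays on C7. What the drawing leaves open is how high the path climbs and where along it the top lies.

Bond orders are Wiberg bond orders in the IAO basis. Energies are given in electronic energy at B3LYP-D3(BJ)/def2-SVP in the gas phase, unless something else is named, and a barrier is counted from the complex of the two partners.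

The atoms to look at are N8 and C7 on one side, N5 and C6 on the other: at 3% of the stretch of the path in which the bonds change the electronic energy at B3LYP-D3(BJ)/def2-SVP in the gas phase is 9.0 kcal/mol above the complex of the two partners, with N8-C7 at 2.48 Å (bond order 0.08), N5-C6 at 2.65 Å (0.04).

Where does the transition state lie? The transition state lies at 43% of the stretch of the path in which the bonds change.

How high is that barrier? The computed path has a barrier of 18.1 kcal/mol at B3LYP-D3(BJ)/def2-SVP in the gas phase, in electronic energy, above the complex of the two partners. Beside it stands a barrier of 21.3 kcal/mol at ωB97M-V/def2-TZVP//B3LYP-D3(BJ)/def2-SVP in the gas phase, in electronic energy, above the complex of the two partners.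

Is this transition state early or late? At the transition state the two forming bonds stand, on average, at 34% of their change in bond order; under 40% counts as early and over 60% as late, so it is early; the per cent of the stretch measures something else, the place on the way. The path has a single stage.

Next, look again at the same atoms, N8 with C7 and N5 with C6: at 50% of the stretch of the path in which the bonds change the electronic energy at B3LYP-D3(BJ)/def2-SVP in the gas phase is 17.7 kcal/mol above the complex of the two partners, with N8-C7 at 2.01 Å (bond order 0.45), N5-C6 at 2.14 Å (0.39).

From the point at 50% of that stretch the energy has 39.1 kcal/mol yet to fall to the minimum at the product end of the path. The step as a whole comes out with a -21.4 kcal/mol reaction energy at B3LYP-D3(BJ)/def2-SVP in the gas phase, in electronic energy, between the minima at the two ends of the path.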